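`C[C:3](Cl)=[C:1]=O.C[C:4](Cl)=[C:5]=O`

Let us put the two molecules on the board. Each is `CC(Cl)=C=O`. In the first, C3 carries a methyl group and a chlorine, and C1, bonded to C3, carries the oxygen and no further group. The second molecule is the same again, with C4 in the place of C3 and C5 in the place of C1. Now look at the product, `C[C@:3]1(Cl)[C:1](=O)[C@@:4](C)(Cl)[C:5]1=O`. Its ring has four carbons, two of them carbonyl carbons and two of them bearing a methyl group and a chlorine, and these two kinds alternate around the ring. To get there, C3-C5 forms and C1-C4 forms. C3-C1 drops to a single bond, and C4-C5 drops to a single bond.

So we have one saddle point to talk about, and we can put our questions to it. How high is it? From where do we count? And what becomes of the number when the structures stay as they are and the method for the energy changes?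

We start by fixing our terms: what follows is electronic energy at ωB97M-V/def2-TZVP on geometries from B3LYP-D3(BJ)/def2-SVP in the gas phase wherever nothing else is named, with each barrier counted from the separated molecules. For the step on the board, the calculation finds a barrier of 12.1 kcal/mol in electronic energy above the separated molecules at ωB97M-V/def2-TZVP//B3LYP-D3(BJ)/def2-SVP in the gas phase.

Now the starting point. Where else can the count begin? The same saddle point also has a barrier of 16.9 kcal/mol in electronic energy above the complex of the two partners at ωB97M-V/def2-TZVP//B3LYP-D3(BJ)/def2-SVP in the gas phase. How far apart do the two zeros lie at the level that produced the geometries? Counted from the complex of the two partners the barrier in electronic energy at B3LYP-D3(BJ)/def2-SVP in the gas phase is 7.3 kcal/mol higher than counted from the separated molecules. Keep basis-set superposition in mind: with a double-zeta basis, partners that sit close use each other's basis functions, so the complex and the saddle point both come out a few kcal/mol too low relative to the separated molecules.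

Let us turn to the method and leave the structures alone. Keeping the structures of the saddle point and of the minima on both sides as B3LYP-D3(BJ)/def2-SVP gave them, the barrier in electronic energy above the separated molecules in the gas phase is 6.8 kcal/mol at B3LYP-D3(BJ)/def2-SVP, 11.3 kcal/mol at B3LYP-D3(BJ)/def2-TZVP, 12.1 kcal/mol at M06-2X/def2-TZVP, 8.8 kcal/mol at PBE0-D3(BJ)/def2-TZVP and 12.1 kcal/mol at ωB97M-V/def2-TZVP. We can also take the shifts one at a time, each measured from the level that produced the geometries. In electronic energy in the gas phase, the change from B3LYP-D3(BJ)/def2-SVP to B3LYP-D3(BJ)/def2-TZVP//B3LYP-D3(BJ)/def2-SVP raises the barrier, counted from the separated molecules, by 4.5 kcal/mol. In electronic energy in the gas phase, the change from B3LYP-D3(BJ)/def2-SVP to M06-2X/def2-TZVP//B3LYP-D3(BJ)/def2-SVP raises the barrier, counted from the separated molecules, by 5.3 kcal/mol. In electronic energy in the gas phase, the change from B3LYP-D3(BJ)/def2-SVP to PBE0-D3(BJ)/def2-TZVP//B3LYP-D3(BJ)/def2-SVP raises the barrier, counted from the separated molecules, by 2.0 kcal/mol.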